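Put yourself where the forecaster sat. It had the drawn structures, the list of bonds that change, the level, the medium and the question to answer. What did it lack? Every length, every bond order and every energy of the calculation lay out of its sight. So start, as it did, with the reaction as drawn: `C[NH:3][C:9]#[CH:7].N[OH:4]>>[H]/[C-:7]=[C:9](\[O:4]N)[NH2+:3]C`. Partner A is `[CH:7]#[C:9][NH:3]C`, which bears N3, C7 and C9, and partner B is `N[OH:4]`, which bears O4 and H4.

What can you read off the drawing? In partner A, N3 carries a methyl group and is bonded to C9, and C9 is joined by a triple bond to the terminal carbon C7. In partner B, O4 carries H4 and is bonded to the second nitrogen. Now look at the right-hand side. C9-O4 forms, N3-H4 forms and O4-H4 breaks. C9-C7 is drawn triple on the left and double on the right. C7 bears a formal negative charge in the drawn product and N3 a formal positive one. N3 is bonded to C9, so C9, O4, H4 and N3 make a ring of four atoms at the transition state.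

How would somebody reason from there, with nothing but these structures? The forecaster reasoned that a four-membered array would be costly. The proton would have to pass on a bent line between oxygen and nitrogen. The forecaster argued that the nitrogen lone pair would push density onto C7 and leave C9 as the electrophilic site. Attack of O4 at C9 should then have a polar driving force behind it, and protonation of N3 should remove the donation that would resist that attack. The forecaster judged the product costly: a bare carbanion at C7 and an ammonium centre at N3, with no conjugating group to help. The step should therefore run uphill, and the saddle point should look like the product. From this the forecaster expected a late transition state, with the carbon-oxygen bond largely made and the proton closer to nitrogen than to oxygen. It guessed a length for C9-O4, a length for N3-H4, and a barrier reflecting both the four-centre array and the uphill outcome.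

Now open the calculation. How high is the climb? You need the footing for that answer: the level is ωB97M-V/def2-TZVP//B3LYP-D3(BJ)/def2-SVP in the gas phase and the energies are given in electronic energy, unless something else is named; a barrier is counted from the separated molecules. The calculation arrives at a barrier in electronic energy above the separated molecules at ωB97M-V/def2-TZVP//B3LYP-D3(BJ)/def2-SVP in the gas phase that comes to 53.1 kcal/mol. The blind forecast of 32.0 kcal/mol for the barrier in electronic energy above the separated molecules at ωB97M-V/def2-TZVP//B3LYP-D3(BJ)/def2-SVP in the gas phase lies 21.1 kcal/mol under the calculated value.

What does the top of that climb look like? Take the bond between carbon and oxygen. The optimised structure has C9-O4 at 1.85 Å at the transition state, against C9-O4 at 1.41 Å at the product end of the path. The blind forecast of 1.65 Å for C9-O4 at the transition state is 0.20 Å shorter than the calculated value.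

Turn to the proton and its new partner. On the nitrogen side you find N3-H4 at 1.18 Å, against N3-H4 at 1.03 Å at the product end of the path. The blind forecast of 1.20 Å for N3-H4 at the transition state is 0.02 Å longer than the calculated value and counts as a hit. And the bond that breaks? The computed values are O4-H4 at 0.98 Å at the reactant end of the path and O4-H4 at 1.36 Å at the transition state.

Let us look at the frontier orbitals of the two partners for a moment. Partner A brings the HOMO of partner A at -5.8 eV at B3LYP-D3(BJ)/def2-SVP and the LUMO of partner A at 1.0 eV at B3LYP-D3(BJ)/def2-SVP. Partner B brings the HOMO of partner B at -6.8 eV at B3LYP-D3(BJ)/def2-SVP and the LUMO of partner B at 1.6 eV at B3LYP-D3(BJ)/def2-SVP. Which gap is the narrower one? The gap from the HOMO of partner B to the LUMO of partner A at B3LYP-D3(BJ)/def2-SVP, 7.8 eV, is larger than the gap from the HOMO of partner A to the LUMO of partner B at B3LYP-D3(BJ)/def2-SVP, 7.4 eV.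

How far has each bond come? For that you need a convention: bond orders are Wiberg bond orders in the IAO basis and charges are IAO charges, at B3LYP-D3(BJ)/def2-SVP. The two forming bonds and the breaking bond carry a bond order of 0.43 for C9-O4 at the transition state, a bond order of 0.56 for N3-H4 and a bond order of 0.31 for O4-H4. The remaining bonds of partner A show a bond order of 2.50 for C9-C7 and a bond order of 0.94 for N3-C9. What about the charges on the two heteroatoms that meet the proton? The amine nitrogen shows N3 with a charge of -0.32 e at the reactant end of the path, beside N3 with a charge of -0.23 e at the transition state. The oxygen shows O4 with a charge of -0.48 e at the reactant end of the path, beside O4 with a charge of -0.45 e at the transition state.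

Now put each bond on its own scale, from start to finish. C9-O4 stands at 46% of its change in bond order, and N3-H4 stands at 60% of its change in bond order. O4-H4 stands at 61% of its change in bond order, and at the transition state, O4-H4 and N3-H4 are about equally far along. Over the whole step, along the path the bonds change in one stage, with a synchronicity of 0.91 at the transition state. The three forming and breaking bonds have made 56% of their change in bond order on average at the transition state. What of the position on the path? The blind forecast that the transition state would be late does not hold: the saddle point is central.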